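Two bonds are at issue in `c1c([N+](=O)[O-])ccc(N2C[N:9]3CCC[C@H]3C2=O)c1.C[CH2:8][Br:1]>>C[CH2:8][N@+:9]12CCC[C@H]1C(=O)N(c1ccc([N+](=O)[O-])cc1)C2.[Br-:1]`: N9-C8 has to form and C8-Br1 has to break. In kind, the step is a displacement of halide from an alkyl halide by a tertiary amine. The substrate is built from two fused five-membered rings, one of which holds a carbonyl group and a second nitrogen, and that second nitrogen bears a para-nitrophenyl group. N9 is bonded to three carbons: the methylene carbon that links it to the nitrogen bearing the nitrophenyl group, a ring methylene, and the ring-fusion carbon that also bears the carbonyl group. On the other partner, C8 is a methylene carbon bearing a methyl group and Br1. In the product, N9 has four carbon neighbours and a formal positive charge, and Br1 stands alone as bromide.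

Throughout, GFN2-xTB yielded charges and Wiberg bond orders. The drawing leaves three questions open. How long are N9-C8 and C8-Br1 in the transition structure, and what bond orders do they have there? Which of the two partners gives up charge? What is the barrier?

In the reactant, the bromoethane has C8-Br1 measuring 1.95 Å at the reactant end, and the product has N9-C8 of length 1.51 Å at the product end. At the saddle point the optimised structure has 1.93 Å for N9-C8 and 2.54 Å for C8-Br1 in the transition structure. The same structure has an N9-C8 bond order of 0.37 and a C8-Br1 bond order of 0.52. As for the partners, the substrate has given up charge at the saddle point, and the bromoethane has taken up charge at the transition state.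

The neural network potential OrbMol v2 supplied both geometries and energies. For the last question, energies are gas-phase free energy (low modes treated after Grimme, 298 K, 1 atm), measured from the two partners' complex, unless said otherwise. The calculation finds a 34.0 kcal/mol barrier. The path was followed from one starting conformer. The potential was built to copy ωB97M-V with def2-TZVPD.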